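Faced with `CC(=O)[C:5](/[CH:7]=[N:3]/C)=[C:8](\C)[CH3:2]>>CC(=O)/[C:5](=[CH:7]/[NH:3]C)[C:8](C)=[CH2:2]`, the forecaster thought of a hydrogen transfer inside one molecule, with electron pairs moving around a cyclic arrangement. The step drawn here, read from left to right, is a [1,5] sigmatropic shift of hydrogen from a methyl group, cis to the imine carbon and facing the lone pair of nitrogen, to the nitrogen of a 1-azadiene, giving a dienamine.

Let us trace the chain on the board before we go on. H2 is bonded to C2, C2 to C8, and C8 is drawn double to C5. C5 carries the acetyl group and C7, and C7 is drawn double to N3, which bears a methyl group. We draw H2-N3 forming and H2-C2 breaking. C2-C8 and C5-C7 rise to double bonds, while C8-C5 and C7-N3 drop to single bonds.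

What should the climb cost? The forecaster reasoned that the hydrogen would have to travel through a partly bent geometry between two atoms that were not close in the reactant. It reasoned that the methyl carbon-hydrogen bond was strong. The acetyl group on C5 should help somewhat through delocalization toward the carbonyl oxygen. Nitrogen was thought to be a better hydrogen acceptor than carbon. The forecaster concluded that the barrier should lie somewhat below that of an all-carbon diene.

And what should the transition state look like? The forecaster pictured the hydrogen roughly midway between C2 and N3. The carbon-hydrogen bond should be stretched beyond its normal length, and the nitrogen-hydrogen bond should be still incomplete. The forecaster reasoned that a nitrogen-hydrogen bond was the shorter kind, so the forming distance should be a bit shorter than the breaking one. The forecaster expected the product to be somewhat more stable through conjugation, but it judged the transfer symmetric in character, and it concluded that the transition state should be central.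

Now we leave the structures and write the computed values beside all of this. Energies are given in electronic energy at ωB97M-V/def2-TZVP//B3LYP-D3(BJ)/def2-SVP in the gas phase and a barrier is counted from the reactant at its lowest located minimum, unless something else is named. For the climb from the reactant, the calculation gives a 26.0 kcal/mol barrier above the reactant at its lowest located minimum, in electronic energy at ωB97M-V/def2-TZVP//B3LYP-D3(BJ)/def2-SVP in the gas phase. The blind forecast of 32.0 kcal/mol for the barrier in electronic energy above the reactant at its lowest located minimum at ωB97M-V/def2-TZVP//B3LYP-D3(BJ)/def2-SVP in the gas phase proved 6.0 kcal/mol too high. For the step as a whole, we write down a -2.3 kcal/mol reaction energy between the reactant and the product, each at its lowest located minimum, in electronic energy at ωB97M-V/def2-TZVP//B3LYP-D3(BJ)/def2-SVP in the gas phase.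

Next we look at the path itself. The path has a single stage. At its top the optimised structure has a single imaginary frequency of 1712i cm-1. Of the stretching of the two forming and breaking bonds in the imaginary mode, H2-N3 makes up 52%. Let us take the two bonds to H2 one at a time. On the carbon side we write H2-C2 at 1.10 Å at the reactant end of the path and H2-C2 at 1.37 Å at the transition state. The forecast of 1.40 Å for H2-C2 proved 0.03 Å too long, which counts as a hit. Turning to nitrogen, we write H2-N3 at 1.02 Å at the product end of the path and H2-N3 at 1.35 Å at the transition state. The forecast of 1.30 Å for H2-N3 proved 0.05 Å too short, which counts as a hit.

We can now go from distances to electrons. By bond order is meant the Wiberg bond order in the IAO basis, by charge the IAO charge, at B3LYP-D3(BJ)/def2-SVP. On the moving hydrogen we have H2 with a charge of 0.16 e at the reactant end of the path and H2 with a charge of 0.22 e at the transition state. On the carbon it leaves we have C2 with a charge of -0.39 e at the reactant end of the path and C2 with a charge of -0.46 e at the transition state. On the nitrogen that receives it we have N3 with a charge of -0.28 e at the reactant end of the path and N3 with a charge of -0.24 e at the transition state.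

Then the bonds of the chain, each at the saddle point. Around C8 we find a C2-C8 bond order of 1.34 and a C8-C5 bond order of 1.37. Around C7 we find a C5-C7 bond order of 1.23 and a C7-N3 bond order of 1.63. The two bonds to H2 carry an H2-N3 bond order of 0.42 and an H2-C2 bond order of 0.46.

How far has each of those two bonds come? H2-N3 has made 47% of its change in bond order, and H2-C2 has made 51% of its change in bond order. The two forming and breaking bonds have made 49% of their change in bond order on average, and the calculation has a synchronicity of 0.96 at the transition state. H2-C2 and H2-N3 are about equally far along at the transition state. The blind forecast that the transition state would be central holds: the transition state is central.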